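`O=S(c1c(OC[CH:2]=[CH2:9])[c:5]cc(c1)/C=N/NC(=O)C(=O)N/N=C/c1ccc(c(S(=O)(O)=O)c1)O)(O)=O`

Two bonds are at stake in this step, C2-C5 and C9-C2, in the reaction `O=S(c1c(OC[CH:2]=[CH2:9])[c:5]cc(c1)/C=N/NC(=O)C(=O)N/N=C/c1ccc(c(S(=O)(O)=O)c1)O)(O)=O>>OS(=O)(=O)c1c(O)ccc(/C=N/NC(=O)C(N/N=C/c2c[c:5]3[C@@H:2]([CH2:9])COc3c(S(=O)(=O)O)c2)=O)c1`. C2-C5 forms: C5 is the ring carbon drawn with the open valence, and C2 is the inner carbon of the allyl double bond. C9-C2 drops to a single bond, and no bond is drawn as breaking. As drawn, the step is a five-membered ring closure by an aryl radical on an allyl group.

C5 stands next to the ring carbon that carries the allyloxy oxygen. The other neighbour of that carbon bears the sulfonic acid group, and an imine side chain stands on the same ring. In the product, C9 is a methylene carbon outside the new ring, and it carries the open valence.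

What does the transition state look like? How far apart are C2 and C5 there, and what has become of C9-C2? The reacting carbons show a C2-C5 length of 2.31 Å at the saddle point and C9-C2 measuring 1.34 Å at the transition state. The new bond itself comes to C2-C5 measuring 1.52 Å at the product end of the path. For the double bond, the two sides of the step give a C9-C2 separation of 1.32 Å in the path's first minimum and C9-C2 measuring 1.48 Å in the path's last minimum.

Energies come next, under one convention: gas-phase free energy (298 K and 1 atm, low modes treated after Grimme) is meant, counted from the path's first minimum. Both energies and geometries were taken from OrbMol v2, a neural network potential. How high is the climb to this geometry? The ring closure has a barrier that comes to 3.1 kcal/mol. And how does the product compare with the reactant? The calculation assigns the step a reaction energy of -33.4 kcal/mol from start to end of the path. The path started from one starting conformer. The potential approximates ωB97M-V in def2-TZVPD.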